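B: How high is the barrier of this step, `COc1[cH:9][cH:2]c2n(cc(c2c1)[C@H]1CC(=NN1C(=O)c1cnccc1)c1ccccc1)C.[CH3:3]>>N1N([C@H](CC=1c1ccccc1)c1c2=C[C](OC)[C@@H:9]([CH3:3])[CH:2]=c2n(c1)C)C(c1cccnc1)=O`?

A: As drawn, the step is an attack of a small carbon radical on a carbon of a six-membered aromatic ring.

B: Which bonds change?

A: As drawn, C9-C3 forms and no bond breaks. C9 keeps its hydrogen and ends up with four single bonds. C9-C2 turns into a single bond.

B: What sits on or next to the reacting atoms?

A: The methyl radical brings C3, its only carbon, with the unpaired electron. In the substrate, C9 lies between C2 and the ring carbon bearing the methoxy group. C2 is joined to the ring-fusion carbon that carries the ring nitrogen. The five-membered ring fused here holds that nitrogen with its methyl group and, on another carbon, the side ring with the phenyl and pyridine carbonyl groups. In the product, the unpaired electron is drawn on the methoxy-bearing carbon.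

B: How close is C3 to C9 at the transition state?

A: The calculation gives a C9-C3 length of 2.21 Å at the transition state, against a C9-C3 distance of 1.54 Å at the path's product end.

B: And the ring bond next to it?

A: For that bond, the optimised structures show a C9-C2 separation of 1.37 Å at the path's reactant end, a C9-C2 distance of 1.40 Å at the transition state and a C9-C2 distance of 1.50 Å at the end of the path.

B: Now the energy.

A: Geometries and energies were taken from a neural network potential named OrbMol v2. Here the measure is gas-phase electronic energy, from the separated molecules. A single starting conformer lies behind the barrier.

B: So how high is it?

A: This addition has a 7.6 kcal/mol barrier.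

B: And where does the step finish?

A: For the whole step, the computation shows a -21.3 kcal/mol reaction energy between the separate, relaxed molecules of the two sides. The potential was trained to match ωB97M-V with def2-TZVPD. The energy of the separated reactants was raised by four tenths of a kcal/mol, to agree with DFT on steps of this kind.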